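The case concerns two small nitrogen-rich molecules, `N[CH:6](N)[NH2:7]` and `N=C=[C:2]=[NH:3]`. In the first, C6 is a saturated carbon that carries H6 and three amino groups; one of these holds N7, which bears H7. In the second, C2 is one of the two inner carbons of a cumulated chain of four heavy atoms, and N3 is the terminal imine nitrogen joined to it; the other inner carbon and a second imine nitrogen lie beyond C2. The products are `N[C:6](N)=[NH:7]` and `N=C=[CH:2][NH2:3]`.

Reading the two sides against each other gives the bookkeeping. Two hydrogen atoms pass from one partner to the other. C6-H6 breaks and C2-H6 forms. N7-H7 breaks and N3-H7 forms. Within the hydrogen-giving partner, C6-N7 rises to a double bond; within the hydrogen-taking partner, C2-N3 drops to a single bond. The six reacting atoms C6, H6, C2, N3, H7 and N7 make up a ring in the transition state.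

The drawn structures leave several things open. Do the two hydrogen atoms travel together, or one after the other? Where along the path does the transition state lie? How high is the barrier?

Two conventions are needed for what comes next: the bond orders are of Wiberg's kind, in the IAO basis. As for energies, barriers are counted from the complex of the two partners; unless something else is named they are given in electronic energy, in the gas phase, at B3LYP-D3(BJ)/def2-SVP.

The path is now taken from the reactant end. The thing to look at on the climb is each hydrogen between its old and its new neighbour, H6 between C6 and C2, H7 between N7 and N3. The calculation gives the following state of affairs: at 49% of the stretch of the path in which the bonds change the electronic energy at B3LYP-D3(BJ)/def2-SVP in the gas phase is 21.0 kcal/mol above the complex of the two partners, with C2-H6 at 1.51 Å (bond order 0.26), N3-H7 at 1.81 Å (0.10), C6-H6 at 1.22 Å (0.64), N7-H7 at 1.04 Å (0.81).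

On the location of the saddle point, the calculation finds that the transition state lies at 57% of the stretch of the path in which the bonds change. The height of the climb comes out as a barrier in electronic energy above the complex of the two partners at B3LYP-D3(BJ)/def2-SVP in the gas phase that comes to 22.3 kcal/mol. On the same geometries, the calculation gives a barrier in electronic energy above the complex of the two partners at ωB97M-V/def2-TZVP//B3LYP-D3(BJ)/def2-SVP in the gas phase that comes to 29.8 kcal/mol.

The question of sequence is taken up next, for the hydrogen pair as a whole. According to the calculation, along the path C2-H6 changes before N3-H7, and along the path C6-H6 changes before N7-H7. For the two bonds to H7, the calculation finds that along the path N7-H7 and N3-H7 change together. How many stages does this make? In the calculation, the path has a single stage.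

What remains is the product end, where the same four bonds to hydrogen are to be read once more, now with attention to where H7 stands between the two nitrogen atoms: at 99% of the stretch of the path in which the bonds change the electronic energy at B3LYP-D3(BJ)/def2-SVP in the gas phase is -12.5 kcal/mol above the complex of the two partners, with C2-H6 at 1.10 Å (bond order 0.84), N3-H7 at 1.04 Å (0.78), C6-H6 at 1.89 Å (0.04), N7-H7 at 1.70 Å (0.13).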